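`CN(C)C(=O)C[C:9]1([F:1])[N:4]=[N:5]1>>CN(C)C(=O)C[C:9][F:1].[N:4]#[N:5]`

`CC(C)CC[C:9]1(F)[N:4]=[N:5]1>>CC(C)CC[C:9]F.[N:4]#[N:5]`

The two reactions shown share their class: either one, taken from left to right as drawn, is a loss of dinitrogen from a diazirine to a carbene.

The core is the same in the dimethylcarbamoyl member and the isobutyl member: on the left-hand side, C9, N4 and N5 make up a three-membered ring with a double bond between N4 and N5, and C9 carries a fluorine and a methylene carbon. The right-hand side of each reaction holds two separate molecules. One is dinitrogen, made of N4 and N5. The other is the open-chain carbene, with C9 now bonded to two atoms. C9-N4 and C9-N5 are gone in both reactions, and the ring is gone with them. N4-N5 is drawn double on the left and triple on the right, and that third bond between the nitrogens is what the right-hand side has and the left-hand side has not.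

The one change of group lies on the methylene carbon. In the dimethylcarbamoyl member, that carbon bears the dimethylcarbamoyl group, through its carbonyl carbon. In the isobutyl member, it bears the isobutyl group, through that group's own methylene carbon. On both sides of each reaction, this one methylene carbon stands between the changed group and C9.

One definition serves both members: right-hand side less left-hand side, taken between the separate, relaxed molecules of the two sides; reactants and products keep their gas-phase structures, and the solvent model is applied to these in a single-point calculation; what is compared throughout is the electronic reaction energy at B3LYP-D3(BJ)/def2-SVP; lower means further towards the negative; at 1.0 kcal/mol or less apart, two reaction energies are too close to call.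

In the gas phase, 13.1 kcal/mol is computed as the reaction energy of the dimethylcarbamoyl member, 14.2 kcal/mol as that of the isobutyl member; the difference comes to 1.1 kcal/mol, and the lower value belongs to the dimethylcarbamoyl member.

For the reaction energy in a conductor-like polarizable continuum model of toluene the calculation returns 12.3 kcal/mol for the dimethylcarbamoyl member and 13.2 kcal/mol for the isobutyl member; neither is named as the lower, since 0.9 kcal/mol is too close to call.

Subtracting the dimethylcarbamoyl member's reaction energy from the isobutyl member's gives the energy of a formal exchange: the isobutyl member's reaction forwards, the dimethylcarbamoyl member's backwards.

On going from the gas phase to the conductor-like model of toluene the reaction energy of the dimethylcarbamoyl member shifts by -0.8 kcal/mol, the one of the isobutyl member by -1.0 kcal/mol; with its sign, the difference is +1.1 kcal/mol before and +0.9 kcal/mol after the change, 0.2 kcal/mol apart.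

The count for this class covers 75 pairs built from 57 reactions: signs aside, the median is 0.9 kcal/mol for a reaction energy's shift and 0.1 kcal/mol for a difference's change, and 0.3 kcal/mol bounds the change in eight pairs out of ten; a lower member can be named in the gas phase in 55 pairs: in the conductor-like model of toluene the same member is lower in 54, the other in none, and the call is too close in 1; this pair is part of that count.

Given a further pair from this class, the difference in the conductor-like model of toluene can be put equal to the one in the gas phase, a rule that is off by 0.3 kcal/mol or less eight times out of ten; the lower member stays the lower in 54 of 55 pairs that can be ranked; one reaction energy alone shifts by 0.9 kcal/mol in the median, at least double the 0.1 kcal/mol of a difference; the accuracy of the continuum model is not what these counts test.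

Carried over unchanged, this pair's difference would be off by 0.2 kcal/mol, within the 0.3 kcal/mol allowed; the ranking that can be given in the gas phase, with the dimethylcarbamoyl member lower, is too close to call in the conductor-like model of toluene.

How often such an estimate holds was counted on some computed cases of the class; for further cases it may hold less often.

B3LYP-D3(BJ)/def2-SVP puts the gas-phase reaction energies too high: on the same geometries ωB97M-V/def2-TZVP gives +6.9 kcal/mol for the dimethylcarbamoyl member and +8.0 kcal/mol for the isobutyl member.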